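`[CH2:4]=[CH:6][CH:7]=[CH2:9].FC(F)[CH:1]=[O:3]>>FC(F)[C@@H:1]1[CH2:4][CH:6]=[CH:7][CH2:9][O:3]1`

`CS(=O)(=O)/[CH:9]=[CH:7]/[CH:6]=[CH2:4].FC(F)[CH:1]=[O:3]>>CS(=O)(=O)[C@@H:9]1[CH:7]=[CH:6][CH2:4][C@H:1](C(F)F)[O:3]1`

One class holds both reactions shown: taken from left to right as drawn, either one is a hetero-Diels-Alder reaction of a diene with a heterodienophile.

In the methylsulfonyl member a methylsulfonyl group stands on C9 where the hydrogen member has a hydrogen. On the left-hand side of the hydrogen member are two molecules: an open chain of four carbons, C4, C6, C7 and C9, with double bonds C4-C6 and C7-C9, and an aldehyde with a C1-O3 double bond and a difluoromethyl group on C1. The methylsulfonyl member has the same aldehyde on its left-hand side. On the right-hand side of each reaction stands one molecule, a six-membered ring of C1, C4, C6, C7, C9 and O3. It has two bonds that the left-hand side lacks: C4-C1 forms and C9-O3 forms. C1-O3, C4-C6 and C7-C9 each drop to a single bond, and C6-C7 rises to a double bond. The changed group stands directly on C9, an atom whose bonds change: on the left-hand side, on the chain end at the C7-C9 double bond; on the right-hand side, on the ring carbon joined to O3.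

Only the level changes; the reaction energies stay electronic and in the gas phase; the same structures, those optimised at B3LYP-D3(BJ)/def2-SVP, are used at both levels; reaction energies are ranked with their signs, the more negative being the lower, and not ranked at 1.0 kcal/mol or less apart; for both members the reaction energy is taken between the separate, relaxed molecules of the two sides, right-hand side less left-hand side.

Taken at B3LYP-D3(BJ)/def2-SVP, the reaction energy is -33.9 kcal/mol in the hydrogen member's case and -40.4 kcal/mol in the methylsulfonyl member's; the methylsulfonyl member's reaction energy is the lower of the two, by 6.5 kcal/mol.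

At ωB97M-V/def2-TZVP, -33.9 kcal/mol is computed as the reaction energy of the hydrogen member, -34.4 kcal/mol as that of the methylsulfonyl member; neither is named as the lower, since 0.5 kcal/mol is too close to call.

The methylsulfonyl member's reaction energy less the hydrogen member's equals the energy of an exchange on paper, in which the methylsulfonyl member's reaction runs forwards and the hydrogen member's backwards.

The shifts from B3LYP-D3(BJ)/def2-SVP to ωB97M-V/def2-TZVP are 0.0 kcal/mol (the hydrogen member) and +6.0 kcal/mol (the methylsulfonyl member); that takes the difference from -6.5 kcal/mol to -0.5 kcal/mol: a change of 6.0 kcal/mol.

For this class the count runs over 1,499 pairs, which draw on 1,358 reactions: a pair's difference changes by a median of 0.5 kcal/mol, against 1.3 kcal/mol for a reaction energy alone, both as sizes; in eight pairs out of ten the change is 1.3 kcal/mol or less; a lower member can be named at B3LYP-D3(BJ)/def2-SVP in 1,075 pairs: at ωB97M-V/def2-TZVP the same member is lower in 960, the other in 2, and the call is too close in 113; this pair is one of the pairs counted for the class.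

For one more pair from the class, the difference at B3LYP-D3(BJ)/def2-SVP serves as the estimate at ωB97M-V/def2-TZVP, to within 1.3 kcal/mol eight times out of ten; of the 1,075 ranked pairs the ranking survives in 960; a difference changes by 0.5 kcal/mol in the median, a reaction energy on its own shifts by 1.3 kcal/mol: at least twice as much; whether either level is right in itself, these counts do not say.

The rule, applied to this pair, misses by 6.0 kcal/mol, outside the 1.3 kcal/mol allowed; at B3LYP-D3(BJ)/def2-SVP the lower reaction energy belongs to the methylsulfonyl member; at ωB97M-V/def2-TZVP the call is too close.

How often such an estimate holds was counted on some computed cases of the class; for further cases it may hold less often.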